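The forecaster saw only the drawn structures, the list of bonds that change, and the method to be used; it saw no computed length, no bond order and no energy. The drawn reaction is `C=C(C)[C:9](O)=[CH2:8].[O:3]=[CH2:6]>>C=C(C)[C:9]1(O)[CH2:6][O:3][CH2:8]1`. In it partner A is `C=C(C)[C:9](=[CH2:8])O`, which bears C8 and C9, and partner B is `[CH2:6]=[O:3]`, which bears O3 and C6. C9 carries a hydroxyl group and an isopropenyl group, and C8 is a terminal methylene carbon. Two bonds form, C9-C6 and C8-O3. C9-C8 drops to a single bond, and C6-O3 drops to a single bond as well. The product `C=C(C)[C:9]1(O)[CH2:6][O:3][CH2:8]1` contains a ring of four atoms, made up of C9, C6, O3 and C8.

The forecaster reasoned that a thermal ring closure of two two-atom components through four centres is unfavourable by orbital symmetry. It reasoned that such a step would need a twisted and uneven transition state and should carry a barrier above those of cycloadditions that close wider rings. The forecaster thought that the substituents would give some help. It reasoned that the hydroxyl group should push electron density toward C8, and that the unsaturated group on C9 could spread positive charge arising at C9. The forecaster expected C8 and O3 to engage with some separation of charge, so that C9 would be left as a stabilised cationic centre. The forecaster concluded that the C8-O3 contact should be the tighter one at the saddle point, and that the C9-C6 contact should be the longer one. It argued that the small ring would cost energy, that the new bonds would be only partly made, and that the reaction energy should lie between zero and a mildly negative value. The forecaster inferred that the transition state should sit midway along the change. It expected the forbidden character, the cost of the ring and the partial polar help to combine into the barrier that it named.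

In the optimised saddle point the reacting atoms form a ring of four atoms, and the structure has a single imaginary frequency of 1205i cm-1. The carbon-carbon contact comes out as a C9-C6 distance of 1.87 Å at the transition state. The forecast of 2.40 Å for C9-C6 is 0.53 Å longer than the calculated value. For comparison, the finished ring has a C9-C6 distance of 1.56 Å at the product end of the path. The carbon-oxygen contact appears as a C8-O3 distance of 2.13 Å at the transition state. As to this second contact, the forecast of 2.00 Å for C8-O3 is 0.13 Å shorter than the calculated value and counts as a hit. Its end value is a C8-O3 distance of 1.43 Å at the product end of the path. The guess that C8-O3 would be the tighter contact at the saddle point and C9-C6 the longer one does not hold.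

How far have the bonds changed at this point? A word on the measures used: the bond orders are of Wiberg's kind, in the IAO basis and the charges are IAO charges, at B3LYP-D3(BJ)/def2-SVP. By these measures C9-C6 stands at 53% of its change in bond order at the transition state, and C8-O3 stands at 37% of its change in bond order. C9-C6 is further along than C8-O3 at the transition state. The two bonds that give up order appear as C9-C8 with a bond order of 1.20 at the transition state and C6-O3 with a bond order of 1.28. Over the pair of new bonds, the two forming bonds have made 45% of their change in bond order on average. On the position of the saddle point along the change, the blind forecast that the transition state would be central holds: the transition state is central. The analysis also yields a synchronicity of 0.83 at the transition state, and along the path the bonds change in one stage. In terms of charge, partner A has given up 0.28 e of charge at the transition state. Among the frontier orbitals, the gap from the HOMO of partner B to the LUMO of partner A at B3LYP-D3(BJ)/def2-SVP, 6.7 eV, is larger than the gap from the HOMO of partner A to the LUMO of partner B at B3LYP-D3(BJ)/def2-SVP, 4.8 eV.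

What remains is the height of the saddle point. For the energies, barriers are counted from the separated molecules; unless something else is named they are given in electronic energy, in the gas phase, at ωB97M-V/def2-TZVP//B3LYP-D3(BJ)/def2-SVP. The calculation gives a barrier in electronic energy above the separated molecules at ωB97M-V/def2-TZVP//B3LYP-D3(BJ)/def2-SVP in the gas phase that comes to 63.1 kcal/mol. The blind forecast of 42.0 kcal/mol for the barrier in electronic energy above the separated molecules at ωB97M-V/def2-TZVP//B3LYP-D3(BJ)/def2-SVP in the gas phase lies 21.1 kcal/mol under the calculated value.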